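Both reacting centres can be read off the drawing: `CCC[CH2:6][OH:7].CC(C)(Cl)[CH:9]=[O:1]>>CCC[CH:6]=[O:7].CC(C)(Cl)[CH2:9][OH:1]`. On the left, C6 carries a propyl chain, H6 and O7, and O7 in turn carries H7. C9 is an aldehyde carbon, bonded to O1 and to a carbon that bears two methyl groups and a chlorine atom. No bond to that chlorine changes as drawn, and the propyl chain stays untouched as well. Two bonds form, H6-C9 and H7-O1, and two break, H6-C6 and O7-H7. On the right-hand side as drawn, C6-O7 rises to a double bond and C9-O1 drops to a single bond: the alcohol has become an aldehyde, and the aldehyde an alcohol.

The step drawn here, read from left to right, is an uncatalysed transfer of two hydrogens from an alcohol to a carbonyl group.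

The saddle point of this step and the minima on both sides were optimised at B3LYP-D3(BJ)/def2-SVP in gas phase, and every other level in this discussion is a single point on those structures. How high does the saddle point stand above the separated molecules? What does the reaction energy come to? How far do these numbers differ from one level to another? The sequence of the bond changes along the path is a matter that this discussion leaves aside.

Unless something else is named, an energy here is an electronic energy at B3LYP-D3(BJ)/def2-SVP in the gas phase and a barrier is counted from the separated molecules. For the level of the geometry, the calculation finds a 15.7 kcal/mol barrier in electronic energy above the separated molecules at B3LYP-D3(BJ)/def2-SVP in the gas phase. The two sides of the step stand apart by a reaction energy that comes to -5.2 kcal/mol in electronic energy between the separate, relaxed molecules of the two sides at B3LYP-D3(BJ)/def2-SVP in the gas phase.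

The next level to take up is B3LYP-D3(BJ)/6-31G(d), which has the same functional with another basis set. The single point there yields a 19.1 kcal/mol barrier in electronic energy above the separated molecules at B3LYP-D3(BJ)/6-31G(d)//B3LYP-D3(BJ)/def2-SVP in the gas phase. Going from B3LYP-D3(BJ)/def2-SVP to B3LYP-D3(BJ)/6-31G(d)//B3LYP-D3(BJ)/def2-SVP, in electronic energy in the gas phase, raises the barrier, counted from the separated molecules, by 3.4 kcal/mol. For the two sides of the step it gives a reaction energy that comes to -4.8 kcal/mol in electronic energy between the separate, relaxed molecules of the two sides at B3LYP-D3(BJ)/6-31G(d)//B3LYP-D3(BJ)/def2-SVP in the gas phase.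

The remaining two levels exchange both the functional and the basis set. Taking the Minnesota functional, the single points come to a 22.9 kcal/mol barrier in electronic energy above the separated molecules at M06-2X/6-311+G(d,p)//B3LYP-D3(BJ)/def2-SVP in the gas phase. Going from B3LYP-D3(BJ)/def2-SVP to M06-2X/6-311+G(d,p)//B3LYP-D3(BJ)/def2-SVP, in electronic energy in the gas phase, raises the barrier, counted from the separated molecules, by 7.2 kcal/mol. The two sides of the step are then separated by a reaction energy that comes to -5.1 kcal/mol in electronic energy between the separate, relaxed molecules of the two sides at M06-2X/6-311+G(d,p)//B3LYP-D3(BJ)/def2-SVP in the gas phase.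

The last single points yield a 24.0 kcal/mol barrier in electronic energy above the separated molecules at ωB97M-V/def2-TZVP//B3LYP-D3(BJ)/def2-SVP in the gas phase. Between the two sides stands a reaction energy that comes to -4.8 kcal/mol in electronic energy between the separate, relaxed molecules of the two sides at ωB97M-V/def2-TZVP//B3LYP-D3(BJ)/def2-SVP in the gas phase. Going from B3LYP-D3(BJ)/def2-SVP to ωB97M-V/def2-TZVP//B3LYP-D3(BJ)/def2-SVP, in electronic energy in the gas phase, raises the barrier, counted from the separated molecules, by 8.3 kcal/mol.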